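Bromine sits on a reacting carbon in both molecules of `Br[c:1]1o[cH:9][cH:6][cH:2]1.O=C1C=CC(=O)[CH:5]=[C:8]1Br>>O=C1C=CC(=O)[C@@H:5]2[C@:1]3(Br)O[C@@H:9]([CH:6]=[CH:2]3)[C@:8]12Br`. C1 of the five-membered ring carries bromine and is bonded to the ring oxygen, and that oxygen links it to C9, which carries hydrogen. C2 and C6 complete this ring. In the six-membered ring of the other molecule, C8 carries bromine, C5 carries hydrogen, and each of the two is bonded to a carbonyl carbon. As drawn, from left to right, this step is a Diels-Alder reaction. Two bonds form, C1-C5 and C9-C8. C5-C8 drops to a single bond, C1-C2 and C6-C9 drop to single bonds, and C2-C6 gains double-bond character. At the transition state the reacting atoms form a ring of six atoms, and the arrangement is exo.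

How high is the barrier of this step? Which kind of energy is being quoted, and from which starting point is the count made? In what follows, unless something else is named, an energy here is an electronic energy at ωB97M-V/def2-TZVP on geometries from B3LYP-D3(BJ)/def2-SVP in the gas phase and a barrier is counted from the separated molecules. For this saddle point, the calculation finds a barrier of 17.8 kcal/mol at ωB97M-V/def2-TZVP//B3LYP-D3(BJ)/def2-SVP in the gas phase, in electronic energy, above the separated molecules.

What becomes of that figure as the kind of energy changes, with the saddle point itself staying the same? With zero-point energy, the step has a barrier of 18.4 kcal/mol at ωB97M-V/def2-TZVP//B3LYP-D3(BJ)/def2-SVP in the gas phase, in electronic energy with zero-point energy, above the separated molecules. Enthalpy is the next kind, and there the step carries a barrier of 18.0 kcal/mol at ωB97M-V/def2-TZVP//B3LYP-D3(BJ)/def2-SVP in the gas phase, in enthalpy, above the separated molecules. Then comes a barrier of 32.2 kcal/mol at ωB97M-V/def2-TZVP//B3LYP-D3(BJ)/def2-SVP in the gas phase, in free energy (harmonic, 1 atm), above the separated molecules. The other standard state yields a barrier of 30.3 kcal/mol at ωB97M-V/def2-TZVP//B3LYP-D3(BJ)/def2-SVP in the gas phase, in free energy (harmonic, 1 M), above the separated molecules.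

The treatment of low modes after Grimme places the entropy of each vibration between that of a harmonic oscillator and that of a free rotor, the softer the vibration the nearer to the rotor, while zero-point energy and enthalpy stay harmonic. That treatment brings a barrier of 32.9 kcal/mol at ωB97M-V/def2-TZVP//B3LYP-D3(BJ)/def2-SVP in the gas phase, in free energy (low modes after Grimme, 1 atm), above the separated molecules. At the other standard state it brings a barrier of 31.0 kcal/mol at ωB97M-V/def2-TZVP//B3LYP-D3(BJ)/def2-SVP in the gas phase, in free energy (low modes after Grimme, 1 M), above the separated molecules.

All of these barriers start from the separated molecules. The two partners also form a complex, the minimum at the reactant end of the path, and the count can start there. From that complex, the saddle point stands at a barrier of 24.9 kcal/mol at ωB97M-V/def2-TZVP//B3LYP-D3(BJ)/def2-SVP in the gas phase, in electronic energy, above the complex of the two partners. With low modes after Grimme, the same starting point yields a barrier of 26.4 kcal/mol at ωB97M-V/def2-TZVP//B3LYP-D3(BJ)/def2-SVP in the gas phase, in free energy (low modes after Grimme, 1 M), above the complex of the two partners.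

How far apart do the two zeros lie? Counted from the complex of the two partners the barrier in electronic energy at B3LYP-D3(BJ)/def2-SVP in the gas phase is 9.6 kcal/mol higher than counted from the separated molecules. One caution: in a basis of this size each partner borrows the other's basis functions once the two are close, which lowers the complex and the transition state by a few kcal/mol against the separated molecules (basis-set superposition).

The path ends at `O=C1C=CC(=O)[C@@:8]2(Br)[C@@H:9]3[CH:6]=[CH:2][C@@:1](Br)(O3)[C@@H:5]12`, where C1-C5 and C9-C8 stand as new bonds. The step has a reaction energy of 2.9 kcal/mol at B3LYP-D3(BJ)/def2-SVP in the gas phase, in electronic energy, between the minima at the two ends of the path. The path shows a reaction energy of -4.8 kcal/mol at ωB97M-V/def2-TZVP//B3LYP-D3(BJ)/def2-SVP in the gas phase, in electronic energy, between the minima at the two ends of the path.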